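Let's start with what the forecaster could see: two structures, the bonds that change, the level, the medium and the question asked. It could see no number from the calculation, and that is the position we want to put ourselves in for a while. So we write the step across the top of the board: `C1CC1[NH2+:9][BH3-:3].Clc1ccc([N:4]=[CH2:7])cc1>>C1CC1[NH:9][BH2:3].Clc1ccc([NH:4][CH3:7])cc1`. As drawn, from left to right, this step is a transfer of two hydrogens from an amine borane to an imine. Partner A is `[BH3-:3][NH2+:9]C1CC1`, which bears H9, B3, H3 and N9, and partner B is `[CH2:7]=[N:4]c1ccc(Cl)cc1`, which bears N4 and C7.

Let's read the drawing slowly. In partner A, N9 carries H9, a cyclopropyl ring and a bond to B3, and B3 carries H3. N9 has a formal positive charge and B3 a formal negative one. In partner B, a double bond joins N4 to C7, C7 is a methylene end, and N4 carries a chlorophenyl ring with the chlorine para to it. H9-N4 and H3-C7 form, H9-N9 and B3-H3 break, and C7-N4 drops to a single bond.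

Now we follow the forecaster's thinking. The forecaster pictured both hydrogens moving in one cyclic event. It reasoned that no separated charges would be created. It reasoned that the chlorophenyl ring would stabilize negative charge on N4. The forecaster argued that such a nitrogen would be a weak base, and that taking up H9 would be the reluctant part of the process. It reasoned that the cyclopropyl group would make H9 somewhat less acidic. The forecaster expected the hydride motion to be the advanced one. It concluded that H9-N9 should stay close to its normal length, and that H9-N4 should remain a long contact. The forecaster judged that the advanced hydride motion and the lagging proton motion would balance, and that the overall position would be central. It reasoned that the weakly basic nitrogen would add to the cost of the barrier.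

Now we turn to the calculation, and we agree on one convention for the board: unless the sentence names something else, read every energy as electronic energy at ωB97M-V/def2-TZVP on geometries from B3LYP-D3(BJ)/def2-SVP in the gas phase and every barrier as measured from the complex of the two partners. The path runs in one stage, with a single imaginary frequency of 766i cm-1.

Let's take the frontier orbitals next. We put up the HOMO of partner A at -7.3 eV at B3LYP-D3(BJ)/def2-SVP and the LUMO of partner A at 0.6 eV at B3LYP-D3(BJ)/def2-SVP. Beside them go the HOMO of partner B at -6.4 eV at B3LYP-D3(BJ)/def2-SVP and the LUMO of partner B at -1.5 eV at B3LYP-D3(BJ)/def2-SVP. The gap from the HOMO of partner A to the LUMO of partner B at B3LYP-D3(BJ)/def2-SVP, 5.8 eV, is smaller than the gap from the HOMO of partner B to the LUMO of partner A at B3LYP-D3(BJ)/def2-SVP, 7.0 eV.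

What does it cost to bend the two partners into place? The electronic distortion energy of partner A at B3LYP-D3(BJ)/def2-SVP in the gas phase, 22.3 kcal/mol, is larger than that of partner B, 11.2 kcal/mol. Against that stands an electronic interaction energy of -33.0 kcal/mol between the two distorted partners at the transition state at B3LYP-D3(BJ)/def2-SVP in the gas phase. Next comes a -29.4 kcal/mol reaction energy at ωB97M-V/def2-TZVP//B3LYP-D3(BJ)/def2-SVP in the gas phase, in electronic energy, between the minima at the two ends of the path. And how high is the pass? The calculation gives a 17.9 kcal/mol barrier at ωB97M-V/def2-TZVP//B3LYP-D3(BJ)/def2-SVP in the gas phase, in electronic energy, above the complex of the two partners. The blind forecast of 17.0 kcal/mol for the barrier in electronic energy above the complex of the two partners at ωB97M-V/def2-TZVP//B3LYP-D3(BJ)/def2-SVP in the gas phase proved 0.9 kcal/mol too low, which counts as a hit.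

Now we go to the geometry around H9. On the N9 side we have H9-N9 measuring 1.04 Å at the reactant end of the path and H9-N9 measuring 1.15 Å at the transition state. The forecast of 1.12 Å for H9-N9 proved 0.03 Å too short, which counts as a hit. On the N4 side we write down H9-N4 measuring 1.01 Å at the product end of the path and H9-N4 measuring 1.47 Å at the transition state. The forecast of 1.45 Å for H9-N4 proved 0.02 Å too short, which counts as a hit. Around H3, the boron side has B3-H3 measuring 1.23 Å at the reactant end of the path and B3-H3 measuring 1.40 Å at the transition state. The carbon side has H3-C7 measuring 1.38 Å and H3-C7 measuring 1.11 Å at the product end of the path.

Lengths alone leave us asking how far each bond has come, and for that we need one more convention: the bond orders are of Wiberg's kind, in the IAO basis and the charges are IAO charges, at B3LYP-D3(BJ)/def2-SVP. Among the breaking bonds, the bond order of H9-N9 at the transition state, 0.59, is larger than that of B3-H3, 0.49. Among the forming bonds, the bond order of H9-N4 at the transition state, 0.29, is smaller than that of H3-C7, 0.45. The two remaining bonds in play come in at a C7-N4 bond order of 1.37 at the transition state and a B3-N9 bond order of 0.91.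

What about the electrons? Partner A has given up 0.26 e of charge at the transition state, and partner B has taken up 0.26 e of charge at the transition state. At boron we find a charge of -0.36 e on B3 at the reactant end of the path and a charge of -0.18 e on B3 at the transition state. The hydrogen on the move from boron has a charge of -0.06 e on H3 at the reactant end of the path and a charge of 0.05 e on H3 at the transition state.

Let's finish by putting the progress of the bonds side by side. For the forming pair, H9-N4 has covered 26% of the way to its product bond order, and H3-C7 has covered 48% of the way to its product bond order. For the breaking pair, H9-N9 has covered 27% of the way to its product bond order, and B3-H3 has covered 50% of the way to its product bond order. On average the four forming and breaking bonds stand at 38% of their change in bond order, with a synchronicity of 0.80 at the transition state. The blind forecast that the transition state would be central does not hold: this is an early transition state.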